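Look at `C=C(NC=O)C(C)=O` next to `C=C1NC1OC(C)=O`, and put yourself in the seat of someone who has only these two drawings. The forecaster thought at once of an acetyl group that would wander from carbon to oxygen while a small ring closes beside it. You can read the bookkeeping off the labelled reaction, `C=[C:1](N[CH:4]=[O:2])[C:3](C)=O>>C=[C:1]1N[CH:4]1[O:2][C:3](C)=O`. C1-C4 forms, and with it the three-membered ring of C1, nitrogen and C4 in the product. C3-O2 forms as well. C3-C1 breaks. The acetyl carbon C3 therefore leaves C1 and ends up on O2, the oxygen of the former formyl group.

What would that demand of the saddle point? The forecaster pictured a four-centre array for the acyl shift that would be fused to the closing small ring. It reasoned that such an arrangement would be geometrically demanding, with poor orbital alignment, so the barrier should be large. The forecaster argued that the reactant would be stabilised by delocalisation of its amide and ketone, and that the product should be the costlier structure. From that it inferred that the transition state should lie late and look like the product. The ring was expected to be almost closed, and the new carbon-oxygen bond was expected to be far along by then. For both new bonds the forecaster guessed distances that would still be stretched compared with ordinary single bonds.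

Now to the calculation, and geometry comes before energy. The reacting atoms C1, C4, O2 and C3 form a ring of four atoms at the transition state. How close has C1 come to C4? The optimised saddle point has a C1-C4 distance of 1.66 Å at the transition state, against a C1-C4 distance of 1.45 Å at the product end of the path. The blind forecast of 1.90 Å for C1-C4 at the transition state came out 0.24 Å too long. And the acetyl carbon on its way to oxygen? There the computed structure shows a C3-O2 distance of 1.81 Å. On this second distance, the forecast of 1.95 Å for C3-O2 came out 0.14 Å too long, which counts as a hit. The bond that is being given up stands at a C3-C1 distance of 1.97 Å, and it began as a C3-C1 distance of 1.52 Å at the reactant end of the path. The mode that carries the molecule over the top has a single imaginary frequency of 826i cm-1.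

How high is the top? You need the convention once: barriers are counted from the minimum at the reactant end of the path; unless something else is named they are given in electronic energy, in the gas phase, at ωB97M-V/def2-TZVP//B3LYP-D3(BJ)/def2-SVP. With that settled, the climb comes out as a 91.1 kcal/mol barrier in electronic energy above the minimum at the reactant end of the path at ωB97M-V/def2-TZVP//B3LYP-D3(BJ)/def2-SVP in the gas phase. The blind forecast of 58.0 kcal/mol for the barrier in electronic energy above the minimum at the reactant end of the path at ωB97M-V/def2-TZVP//B3LYP-D3(BJ)/def2-SVP in the gas phase came out 33.1 kcal/mol too low.

One question is left: where on the way from reactant to product does this saddle point sit? For that you look at bond orders, and a word on what they are: the charges are IAO charges and the bond orders are of Wiberg's kind, in the IAO basis, at B3LYP-D3(BJ)/def2-SVP. Take the ring-closing bond: C1-C4 has covered 58% of the way to its product bond order at the transition state. For the acyl transfer to oxygen, C3-O2 has covered 39% of the way to its product bond order. For the bond to the old carbon partner, C3-C1 has covered 60% of the way to its product bond order. The overall measure is this: on average the three forming and breaking bonds stand at 52% of their change in bond order. As for the place of the transition state, the blind forecast that the transition state would be late does not hold: the saddle point is central.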